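`N#CC[C:1](=[O:2])[SiH3:8]`

What stays the same in both reactions is the reacting core: a carbonyl carbon C1, its oxygen O2, and a silyl group on C1 whose silicon is Si8. Drawn with these labels, the two reactions are `N#CC[C:1](=[O:2])[SiH3:8]>>N#CC[C:1][O:2][SiH3:8]` for the cyanomethyl member and `c1coc([C:1](=[O:2])[SiH3:8])n1>>c1coc([C:1][O:2][SiH3:8])n1` for the oxazol-2-yl member. Read from left to right, each is one step in which Si8-O2 forms, Si8-C1 breaks and C1-O2 drops to a single bond. The three hydrogens stay on silicon in both.

One group differs, the remaining substituent on the carbonyl carbon. The cyanomethyl group is a methylene carrying a cyano group. The oxazol-2-yl group is a five-membered ring of three carbons, one oxygen and one nitrogen, attached through the carbon that lies between the two heteroatoms. Either group sits directly on C1, the atom at which Si8-C1 breaks. O2 is bonded to C1, and there Si8-O2 forms.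

Three questions are open. What does the exchange of this group do to the barrier? How long is Si8-C1 at the saddle point of each member, with the varied group right beside that bond? And what does Si8-O2, one atom away from the group's point of attachment, show there?

For the energies that now come in, what follows is electronic energy at ωB97M-V/def2-TZVP on geometries from B3LYP-D3(BJ)/def2-SVP in the gas phase wherever nothing else is named, with each barrier counted from the reactant at its lowest located minimum. Going from the oxazol-2-yl member to the cyanomethyl member lowers the barrier in electronic energy above the reactant at its lowest located minimum at ωB97M-V/def2-TZVP//B3LYP-D3(BJ)/def2-SVP in the gas phase by 1.3 kcal/mol, from 33.5 kcal/mol to 32.2 kcal/mol.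

Now to the saddle point of each member, starting with the bond on the carbon that carries the varied group. Si8-C1 at the transition state of the oxazol-2-yl member, 2.01 Å, is shorter than that bond at the transition state of the cyanomethyl member, 2.05 Å. The silicon has its new partner at this point as well. The cyanomethyl member has 1.86 Å for Si8-O2 and 2.05 Å for Si8-C1 at the transition state of the cyanomethyl member, and the oxazol-2-yl member has 1.86 Å for Si8-O2 and 2.01 Å for Si8-C1 at the transition state of the oxazol-2-yl member.

To follow the bonds beyond their lengths, by bond order is meant the Wiberg bond order in the IAO basis, at B3LYP-D3(BJ)/def2-SVP. Set side by side, the two members are about the same in the Si8-O2 distance, the mean share of their change in bond order that the two forming and breaking bonds have made and the synchronicity, all at the transition state. Where on the path does the saddle point stand? The transition state is central in both members.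

The two steps end at `N#CC[C]O[SiH3]` and `[SiH3]O[C]c1ncco1`, each with silicon on the oxygen and a carbon drawn with two bonds. For these two ends, the reaction energy in electronic energy between the separate, relaxed molecules of the two sides at ωB97M-V/def2-TZVP//B3LYP-D3(BJ)/def2-SVP in the gas phase for the oxazol-2-yl member, 28.7 kcal/mol, and that for the cyanomethyl member, 27.9 kcal/mol, are about the same.

Last, the two barriers are set beside each other once more, and the barrier in electronic energy above the reactant at its lowest located minimum at B3LYP-D3(BJ)/def2-SVP in the gas phase for the oxazol-2-yl member, 39.4 kcal/mol, and that for the cyanomethyl member, 39.0 kcal/mol, are about the same.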